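What could the forecaster see, and what not? It had the drawn structures, the list of bonds that change, and nothing that a calculation had produced. The reactant `C[C@H:1]([CH:5]=O)[C@@H:6](C)[CH:4]=O` carries an aldehyde group and a methyl group on each of the two neighbouring carbons C1 and C6. The products are `C/[CH:1]=[CH:6]\C` and `O=[CH:5][CH:4]=O`. Reading one side against the other, C1-C5 breaks, C6-C4 breaks, and C4-C5 forms between the two aldehyde carbons. The reacting atoms C1, C5, C4 and C6 make a ring of four atoms at the transition state.

From this the forecaster reasoned that a four-centre fragmentation of a saturated chain would carry a heavy intrinsic penalty. It reasoned that the aldehyde groups and the methyl groups would help only slightly, and it expected the barrier to be high all the same. The forecaster argued that both breaking bonds are of the same type in a symmetric reactant, so it expected them to stretch to one and the same length. The forecaster thought that two single bonds traded for one single bond and one pi bond would make the step cost energy, and it concluded that the transition state should lie late.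

What has to be known first is the geometry. Both breaking bonds start alike, with C1-C5 at 1.52 Å at the reactant end of the path and C6-C4 at 1.52 Å. How long is each one at the saddle point? The optimised structure has C1-C5 at 2.26 Å at the transition state. On this bond, the forecast of 2.15 Å for C1-C5 was 0.11 Å too short, which counts as a hit. Its partner is the next thing to ask about, and the same structure shows C6-C4 at 1.66 Å. The forecast of 2.15 Å for C6-C4 was 0.49 Å too long. The new bond stands between them in the ring: the calculation finds C4-C5 at 1.78 Å.

A length alone does not say how much bonding is left, and for that a measure is needed: bond orders are Wiberg bond orders in the IAO basis and charges are IAO charges, at B3LYP-D3(BJ)/def2-SVP. By this measure C1-C5 has covered 80% of the way to its product bond order at the transition state, while C6-C4 has covered 28% of the way to its product bond order. For the closing bond, C4-C5 has covered 62% of the way to its product bond order. What about the sequence on the way? Along the path C1-C5 changes before C6-C4, and the path has a single stage.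

Where, then, does the saddle point lie between the two ends? Over the whole ring, the three forming and breaking bonds have made 57% of their change in bond order on average at the transition state. As to its position, the blind forecast that the transition state would be late does not hold: the transition state is central.

The height remains. A convention has to be fixed before any energy is named: unless something else is named, an energy here is an electronic energy at ωB97M-V/def2-TZVP on geometries from B3LYP-D3(BJ)/def2-SVP in the gas phase, and a barrier is counted from the minimum at the reactant end of the path. Between the ends of the path the computation yields a reaction energy in electronic energy between the minima at the two ends of the path at ωB97M-V/def2-TZVP//B3LYP-D3(BJ)/def2-SVP in the gas phase that comes to 28.0 kcal/mol. How high is the climb? It comes out as a barrier of 76.4 kcal/mol in electronic energy above the minimum at the reactant end of the path at ωB97M-V/def2-TZVP//B3LYP-D3(BJ)/def2-SVP in the gas phase. Against that figure, the blind forecast of 62.0 kcal/mol for the barrier in electronic energy above the minimum at the reactant end of the path at ωB97M-V/def2-TZVP//B3LYP-D3(BJ)/def2-SVP in the gas phase was 14.4 kcal/mol too low.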